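`CC(C)(c1c(F)c(F)c(F)c(F)c1F)[C:6]#[CH:4].C[S:8][OH:9]>>CC(C)(c1c(F)c(F)c(F)c(F)c1F)/[CH:6]=[CH:4]/[S@:8](C)=[O:9]`

`CC(C)(c1cccc(Cl)c1)[C:6]#[CH:4].C[S:8][OH:9]>>CC(C)(c1cccc(Cl)c1)/[CH:6]=[CH:4]/[S@:8](C)=[O:9]`

Taken from left to right as drawn, the one reaction is a syn addition of a sulfenic acid to an alkyne over five centres, giving the vinyl sulfoxide and so is the other.

The single change between the two reactions is the aryl group: a pentafluorophenyl ring in the pentafluorophenyl member, a 3-chlorophenyl ring in the 3-chlorophenyl member. On the left-hand side of each stand two molecules. One is a terminal alkyne with the triple bond C6-C4: C4 carries a hydrogen, and C6 carries a quaternary carbon with two methyl groups and the aryl ring. The other is methanesulfenic acid, in which S8 bears a methyl group and O9, and O9 bears H9. On the right-hand side stands one molecule, the vinyl sulfoxide. It has two bonds that the left-hand side lacks: C6-H9 and C4-S8. O9-H9 is gone, so the oxygen is bonded to sulfur alone, and the sulfur-oxygen bond is drawn double. C6-C4 is drawn as a double bond on the right-hand side, with the sulfur and the quaternary carbon trans across it. The aryl group sits on the quaternary carbon on both sides. That carbon is bonded to C6, so one carbon stands between the ring and C6, an atom whose bonds change; C4 and S8 lie further off. In the pentafluorophenyl member fluorine occupies all five free ring positions; in the 3-chlorophenyl member a single chlorine stands meta to the quaternary carbon.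

The structures of reactants and products were optimised once, at B3LYP-D3(BJ)/def2-SVP, and their harmonic frequencies come from that level too; both reaction energies are defined alike: the difference between the separate, relaxed molecules of the two sides, with the left-hand side subtracted; the level B3LYP-D3(BJ)/def2-SVP and the gas phase are common to the four reaction energies; lower means more negative or less positive, and a lower member is named only where the two differ by more than 1.0 kcal/mol; each free energy is that of ideal gases at 1 atm and 298.15 K; both reactions join two molecules into one; the entropy lost with the free motion of two molecules enters only the free energy, with a plus sign. In electronic energy the reaction energy of the pentafluorophenyl member is -27.7 kcal/mol and that of the 3-chlorophenyl member -26.5 kcal/mol: the pentafluorophenyl member is lower in reaction energy by 1.2 kcal/mol. Taken in free energy, the reaction energy is -12.3 kcal/mol in the pentafluorophenyl member's case and -11.0 kcal/mol in the 3-chlorophenyl member's, so that the pentafluorophenyl member lies 1.3 kcal/mol lower. Subtracting the pentafluorophenyl member's reaction energy from the 3-chlorophenyl member's gives the energy of a formal exchange: the 3-chlorophenyl member's reaction forwards, the pentafluorophenyl member's backwards. The shifts from electronic energy to free energy are +15.4 kcal/mol (the pentafluorophenyl member) and +15.5 kcal/mol (the 3-chlorophenyl member); that takes the difference from +1.2 kcal/mol to +1.3 kcal/mol: a change of 0.1 kcal/mol. From 172 reactions of this class 217 pairs were formed and counted: by size, reaction energies shift by 14.9 kcal/mol in the median and differences change by 0.4 kcal/mol; eight in ten differences change by no more than 0.8 kcal/mol; for the 144 pairs that can be ranked in electronic energy, the ranking in free energy is the same in 135, reversed in none and too close to call in 9; this pair is part of that count. Looking ahead to the next pair of this class, the difference in electronic energy is kept as the estimate in free energy, with 0.8 kcal/mol either way covering eight cases out of ten; the ranking is kept in 135 of 144 ranked pairs; one reaction energy alone shifts by 14.9 kcal/mol in the median, at least double the 0.4 kcal/mol of a difference; agreement between the two settings is counted; the accuracy of the harmonic treatment is a separate matter. Carried over unchanged, this pair's difference would be off by 0.1 kcal/mol, within the 0.8 kcal/mol allowed; in electronic energy as in free energy, the lower reaction energy belongs to the pentafluorophenyl member.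

How often such an estimate holds was counted on some computed cases of the class; for further cases it may hold less often.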